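`C[C:5]1=[C:3](Oc2ccccc2)[CH2:8][S:6](=O)(=O)[CH2:7]1>>C[C:5]([C:3](Oc1ccccc1)=[CH2:8])=[CH2:7].O=[S:6]=O`

`C[C:5]1=[C:3](F)[CH2:8][S:6](=O)(=O)[CH2:7]1>>C[C:5]([C:3](F)=[CH2:8])=[CH2:7].O=[S:6]=O`

The two reactions shown share their class: either one, taken from left to right as drawn, is a cheletropic loss of sulfur dioxide from a 3-sulfolene to a diene.

The single change between the two structures is the group on C3: the phenoxy member bears a phenoxy group there, bound through its oxygen atom, and the fluoro member bears a fluorine atom. On the left-hand side of each reaction stands one molecule, a ring of five atoms running S6, C7, C5, C3, C8 and closing back to S6, with a double bond between C3 and C5, a methyl group on C5 and two oxygen atoms on S6. On the right-hand side stand two molecules: sulfur dioxide, which holds S6, and an open-chain diene, which holds the four ring carbon atoms. In both reactions C8-S6 and C7-S6 are gone on the right-hand side, so S6 has no bond to carbon there. C8-C3 rises to a double bond, C5-C7 rises to a double bond, and C3-C5 drops to a single bond. The changed group stands on C3 on both sides, and C3 is itself an atom whose bonds change, as a partner in C8-C3 and in C3-C5. On the right-hand side C3 is an inner carbon of the diene. The group's atom on C3 lies next to neither S6 nor C7: C8 stands between C3 and S6, and C5 between C3 and C7.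

One definition serves both members: right-hand side less left-hand side, taken between the separate, relaxed molecules of the two sides; structures are not part of the comparison: reactants and products are those optimised at B3LYP-D3(BJ)/def2-SVP for both levels; lower means more negative or less positive, and a lower member is named only where the two differ by more than 1.0 kcal/mol; what is compared throughout is the electronic reaction energy in the gas phase.

The phenoxy member has a reaction energy of 17.4 kcal/mol at M06-2X/def2-TZVP, the fluoro member one of 14.3 kcal/mol; the fluoro member's reaction energy is the lower of the two, by 3.1 kcal/mol.

The phenoxy member's reaction energy at ωB97M-V/def2-TZVP amounts to 18.2 kcal/mol, the fluoro member's to 15.1 kcal/mol: the fluoro member is lower in reaction energy by 3.1 kcal/mol.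

The fluoro member's reaction energy less the phenoxy member's equals the energy of an exchange on paper, in which the fluoro member's reaction runs forwards and the phenoxy member's backwards.

As the level changes, the phenoxy member's reaction energy shifts by +0.8 kcal/mol, the fluoro member's by +0.8 kcal/mol: the difference stays at -3.1 kcal/mol, the same to the tenth.

From 293 reactions of this class 397 pairs were formed and counted: signs aside, the median is 0.9 kcal/mol for a reaction energy's shift and 0.2 kcal/mol for a difference's change, and 0.5 kcal/mol bounds the change in eight pairs out of ten; a lower member is named at M06-2X/def2-TZVP in 300 pairs; at ωB97M-V/def2-TZVP that member stays lower in 285, gives way in none, and the call is too close in 15; this pair is part of that count.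

Given a further pair from this class, take the difference at ωB97M-V/def2-TZVP to be its value at M06-2X/def2-TZVP: within 0.5 kcal/mol of that value eight times out of ten; in 285 of the 300 ranked pairs the lower member stays the same; for a single reaction energy the median shift is 0.9 kcal/mol, two times the difference's 0.2 kcal/mol or more; whether either level is right in itself, these counts do not say.

The rule holds exactly here: the difference is the same to the tenth at both settings; the ranking is the same both times: the fluoro member lies lower at M06-2X/def2-TZVP and at ωB97M-V/def2-TZVP.

How often such an estimate holds was counted on some computed cases of the class; for further cases it may hold less often.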